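The forecaster saw the two structures, the bonds that change, the level and the medium, and it saw no number of the calculation: no energy, no length, no bond order. It had no view of the transition state itself. The step as drawn: `C[N:4](C)[C:9]#N.C=[CH:2][O:1]C>>C[O:1][C:9]#N.C=[CH:2][N:4](C)C`. Pinning down the cast, partner A is `C=[CH:2][O:1]C`, which bears O1 and C2, and partner B is `C[N:4](C)[C:9]#N`, which bears N4 and C9.

Reading the drawing: C2 is the inner carbon of the vinyl group and sits on O1, which also carries a methyl group. N4 carries two methyl groups and the cyano carbon C9. C2-O1 breaks and N4-C9 breaks, while C2-N4 forms and O1-C9 forms, so the vinyl group and the cyano group trade places between oxygen and nitrogen. C2, O1, C9 and N4 are the reacting atoms, and at the transition state they form a ring of four atoms.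

The forecaster reasoned that both bonds to be given up were strong sigma bonds to heteroatoms. It argued that a square ring would force poor overlap at each corner. The forecaster concluded that the barrier should lie beyond thermal reach. The forecaster thought that pulling C2 off O1 would cost the conjugation of the oxygen lone pair. It reasoned that the product would recover a comparable conjugation with N4. The forecaster judged the step to be roughly balanced in energy and concluded that the transition state should sit midway along the path. The forecaster pictured both forming bonds as stretched to a similar length at that midpoint. It expected C2-N4 to be somewhat longer than O1-C9, judging nitrogen the larger atom and the vinyl carbon the poorer acceptor.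

Now the energies. Barriers are counted from the complex of the two partners; unless something else is named they are given in electronic energy, in the gas phase, at ωB97M-V/def2-TZVP//B3LYP-D3(BJ)/def2-SVP. The step as a whole carries a reaction energy in electronic energy between the minima at the two ends of the path at ωB97M-V/def2-TZVP//B3LYP-D3(BJ)/def2-SVP in the gas phase that comes to 3.8 kcal/mol. One figure for the climb is a barrier in electronic energy above the separated molecules at B3LYP-D3(BJ)/def2-SVP in the gas phase that comes to 68.5 kcal/mol. The figure to carry away is a barrier in electronic energy above the complex of the two partners at ωB97M-V/def2-TZVP//B3LYP-D3(BJ)/def2-SVP in the gas phase that comes to 73.7 kcal/mol. The blind forecast of 60.0 kcal/mol for the barrier in electronic energy above the complex of the two partners at ωB97M-V/def2-TZVP//B3LYP-D3(BJ)/def2-SVP in the gas phase came out 13.7 kcal/mol too low.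

What does each partner pay to reach its saddle-point shape? The electronic distortion energy of partner A at B3LYP-D3(BJ)/def2-SVP in the gas phase, 72.9 kcal/mol, is larger than that of partner B, 13.3 kcal/mol. Against those two costs stands an electronic interaction energy of -17.8 kcal/mol between the two distorted partners at the transition state at B3LYP-D3(BJ)/def2-SVP in the gas phase. The frontier orbitals offer a gap of 7.1 eV from the HOMO of partner A to the LUMO of partner B at B3LYP-D3(BJ)/def2-SVP and a gap of 7.3 eV from the HOMO of partner B to the LUMO of partner A at B3LYP-D3(BJ)/def2-SVP.

Now the ring itself. The optimised structure has C2-N4 measuring 1.62 Å at the transition state. The forecast of 2.05 Å for C2-N4 came out 0.43 Å too long. The oxygen side of the ring has O1-C9 measuring 2.01 Å. The forecast of 1.95 Å for O1-C9 came out 0.06 Å too short, which counts as a hit. The breaking bonds come next. On one edge of the ring the path has C2-O1 measuring 1.35 Å at the reactant end of the path and then C2-O1 measuring 1.78 Å at the transition state. On the remaining edge it has N4-C9 measuring 1.33 Å at the reactant end of the path and then N4-C9 measuring 1.42 Å at the transition state.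

Charges and bond orders are next, and bond orders are Wiberg bond orders in the IAO basis and charges are IAO charges, at B3LYP-D3(BJ)/def2-SVP. O1 carries -0.33 e on O1 at the reactant end of the path and then -0.49 e on O1 at the transition state. N4 carries -0.18 e on N4 at the reactant end of the path and then 0.04 e on N4 at the transition state. Partner A has taken up 0.36 e of charge at the transition state, and partner B has given up 0.36 e of charge at the transition state.

How far has each bond come? C2-N4 stands at 62% of its change in bond order at the transition state, and C2-O1 stands at 56% of its change in bond order. On the other pair, O1-C9 stands at 19% of its change in bond order, and N4-C9 stands at 21% of its change in bond order. The four forming and breaking bonds have made 40% of their change in bond order on average. The blind forecast that the transition state would be central does not hold: this is an early transition state.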